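Begin at the reactant end of the path, before any bond has started to change. Here is the whole step, with its reacting atoms labelled: `CC(=O)Oc1cccc([C:3]#[N+:1][S-:6])c1.Br[C:7]#[CH:9]>>CC(=O)Oc1cccc(-[c:3]2[n:1][s:6][cH:9][c:7]2Br)c1`. As drawn, from left to right, this step is a 1,3-dipolar cycloaddition of a nitrile sulfide to an alkyne.

What do you have on the left? Two molecules. One is the nitrile sulfide `CC(=O)Oc1cccc([C:3]#[N+:1][S-:6])c1`. Read it along its chain of three atoms: C3 is joined to N1 by a triple bond, N1 is bonded to S6, and the drawing puts a formal plus charge on N1 and a formal minus charge on S6. S6 carries nothing else and ends the chain. C3, at the opposite end, is joined to a benzene ring. What else sits on that ring? An acetoxy group, an ester whose single-bonded oxygen is attached directly to a ring carbon. Between the ring carbon that carries C3 and the ring carbon that carries this oxygen lies one ring carbon bearing hydrogen, so the two groups stand meta to each other.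

The other molecule is the alkyne `Br[C:7]#[CH:9]`, bromoacetylene. Its two carbons, C7 and C9, are joined by a triple bond. C7 bears bromine, C9 bears hydrogen, and these are the only groups on the alkyne.

Now read the right-hand side, `CC(=O)Oc1cccc(-[c:3]2[n:1][s:6][cH:9][c:7]2Br)c1`. The product holds a five-membered ring, an isothiazole. Go round it and you meet C3, N1, S6, C9 and C7, then C3 again. Which bonds are new? Two bonds form, both between the two molecules: C3-C7 is one new bond and S6-C9 is the other. So the two ends of the three-atom chain take up the two carbons of the alkyne.

Does anything break? No bond breaks, and the nitrogen-sulfur bond stays in the ring. C3-N1 and C7-C9 are each drawn as triple bonds on the left. Neither stays a triple bond: in the product each is a bond of the ring. The formal charges on N1 and S6 are gone as drawn.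

Look at what the ring now carries. C3 keeps its benzene ring, C7 keeps its bromine, and these two substituted carbons are neighbours. C9 keeps its hydrogen and stands next to S6. The acetoxy group comes through unchanged, still meta.

How far have the two new bonds come at the saddle point?

Counted from the complex of the two partners, the energies are electronic, at B3LYP-D3(BJ)/def2-SVP in the gas phase; how far a bond has come is measured by the share made of its change in Wiberg bond order from end to end of the path. 15.8 kcal/mol is the barrier, -75.2 kcal/mol the reaction energy. At the saddle point C3-C7 measures 2.39 Å (bond order 0.20) and S6-C9 measures 2.67 Å (bond order 0.25). There the two forming bonds have come 18% of their way on the mean; in its class, 205 steps computed alike, the median is 18% and eight of ten lie between 16% and 20%: this step lies inside that span. Halved at the median of their reaction energies, -75.4 kcal/mol, these steps show a median of 17% at the saddle points of the more downhill half and of 19% in the other half: in this class the bonds have come less far at the saddle points of the more downhill steps; this step is of the less downhill half. Three classes computed alike, in the order of their median reaction energies, each with that median and with the median of how far the bonds have come at its saddle points: this step's class, 205 steps: -75.4 kcal/mol, 18%; a retro-Diels-Alder loss of an alkene from a bicyclooctadiene to an arene, 43 steps: -10.3 kcal/mol, 50%; a 1,5-shift of an acyl group between the two oxygens of an enol ester of a 1,3-dicarbonyl compound, 73 steps: +0.3 kcal/mol, 50%. In this step's class the bonds have come within 2 points of the class's median in eight of ten or more of the steps: so much to allow for on a next step of the class; less far the more downhill that next step is. This step's reaction energy is better taken from ωB97M-V/def2-TZVP, which on the same geometries gives -84.1 kcal/mol. At ωB97M-V/def2-TZVP the median reaction energy for this step's class would be about -83 kcal/mol in place of -75.4 kcal/mol.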